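Seeing the two structures, the forecaster expected a reluctant carbonyl group. The reaction as drawn is `c1ccc(O/[CH:7]=[CH:8]/[CH:2]=[CH2:3])cc1.FC[CH:1]=[O:4]>>FC[C@H:1]1[CH2:3][CH:2]=[CH:8][C@@H:7](Oc2ccccc2)[O:4]1`. As drawn, from left to right, this step is a hetero-Diels-Alder reaction of a diene with a heterodienophile. Partner A is `[CH2:3]=[CH:2]/[CH:8]=[CH:7]/Oc1ccccc1`, which bears C2, C3, C7 and C8, and partner B is `[O:4]=[CH:1]CF`, which bears C1 and O4.

Before anything is estimated, what can the drawing itself settle? Two bonds form: C3-C1 and C7-O4. The product carries a six-membered ring built from C1, C3, C2, C8, C7 and O4. The fluoromethyl group stands on C1 and the phenoxy group on C7, while C3 starts out as a bare methylene end. In the drawing C2-C8 rises to a double bond, C3-C2 drops to a single bond, C8-C7 drops to a single bond, and C1-O4 drops to a single bond. That much is reading. The rest has to be asked for. How high is the barrier? How long are the two forming bonds at the transition state? Where on the path does that transition state stand?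

What would somebody holding only these drawings say to those questions? The forecaster judged the donation from the phenoxy group to be moderate. It reasoned that the carbonyl would stay a reluctant partner even so. The forecaster reasoned from these two points toward its figure for the barrier. On the lengths, the forecaster pictured C3 attacking the carbonyl carbon C1. It reasoned that the phenoxy group would concentrate nucleophilic character on the unsubstituted end C3. The fluoromethyl group should make C1 a good acceptor. C3-C1 should therefore stand well advanced. O4 should approach C7 from much farther away, and that bond should stay well behind. The transition state should then stand early on the path, with the ring only partly assembled and an exothermic closure in view.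

Now the calculation, and the height comes first. Unless the sentence names something else, read every energy as enthalpy at ωB97M-V/def2-TZVP on geometries from B3LYP-D3(BJ)/def2-SVP in the gas phase and every barrier as measured from the separated molecules. One figure from one method invites a check, so how much does the height depend on the method chosen? Level after level on the same structures (the saddle point and the minima on both sides, from B3LYP-D3(BJ)/def2-SVP), the barrier in enthalpy above the separated molecules in the gas phase reads 9.1 kcal/mol at B3LYP-D3(BJ)/def2-SVP, 8.7 kcal/mol at B3LYP-D3(BJ)/6-31G(d), 7.3 kcal/mol at PBE0-D3(BJ)/def2-SVP, 16.6 kcal/mol at ωB97X-D/def2-TZVP and 15.5 kcal/mol at ωB97M-V/def2-TZVP. The blind forecast of 21.0 kcal/mol for the barrier in enthalpy above the separated molecules at ωB97M-V/def2-TZVP//B3LYP-D3(BJ)/def2-SVP in the gas phase was 5.5 kcal/mol too high.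

What lies at the other end of the climb? The step closes with a reaction energy that comes to -31.0 kcal/mol between the separate, relaxed molecules of the two sides, in enthalpy at ωB97M-V/def2-TZVP//B3LYP-D3(BJ)/def2-SVP in the gas phase.

Does anything interrupt the path between those two ends? The path runs in one stage. The saddle point of that path has a single imaginary frequency of 485i cm-1. Its geometry is the next thing to question, one forming bond at a time. The optimised structure has C3-C1 measuring 1.94 Å at the transition state. The forecast of 2.05 Å for C3-C1 was 0.11 Å too long, which counts as a hit. For the carbon-oxygen bond, the same structure has C7-O4 measuring 2.27 Å. The forecast of 2.50 Å for C7-O4 was 0.23 Å too long.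

A length needs a yardstick. What do these two bonds measure once the ring is closed? The path ends with C3-C1 measuring 1.53 Å at the product end of the path and C7-O4 measuring 1.40 Å. And which of the two carries the motion across the saddle point? In the imaginary mode the answer is a split: C3-C1 makes up 88% of the stretching of the two forming bonds in the imaginary mode, and C7-O4 makes up 12% of the stretching of the two forming bonds in the imaginary mode.

What has to be paid to bring the partners into this geometry, and what comes back? The bill opens with 21.6 kcal/mol of electronic energy to distort partner A into its transition-state shape at B3LYP-D3(BJ)/def2-SVP in the gas phase. Next stands 15.8 kcal/mol of electronic energy to distort partner B into its transition-state shape at B3LYP-D3(BJ)/def2-SVP in the gas phase. On the other side of the account is an electronic interaction energy of -30.0 kcal/mol between the two distorted partners at the transition state at B3LYP-D3(BJ)/def2-SVP in the gas phase.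

Which way can electrons travel between the partners? The orbitals of the separate molecules come in here, with the HOMO of partner A at -5.9 eV at B3LYP-D3(BJ)/def2-SVP and the LUMO of partner B at -1.3 eV at B3LYP-D3(BJ)/def2-SVP. The gap from the HOMO of partner B to the LUMO of partner A at B3LYP-D3(BJ)/def2-SVP, 6.6 eV, is larger than the gap from the HOMO of partner A to the LUMO of partner B at B3LYP-D3(BJ)/def2-SVP, 4.6 eV. What then happens to charge at the transition state itself? The charges are IAO charges and the bond orders are of Wiberg's kind, in the IAO basis, at B3LYP-D3(BJ)/def2-SVP. Partner A has given up 0.30 e of charge at the transition state, and partner B has taken up 0.30 e of charge at the transition state. Where on partner B can that be seen? On the oxygen, the path shows a charge of -0.39 e on O4 at the reactant end of the path and a charge of -0.53 e on O4 at the transition state.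

Last comes the question of place on the path, and lengths alone leave it open. How much of the drawn bonding of the reactants is still there? Along the chain, the saddle point has a C2-C8 bond order of 1.43 at the transition state, a C3-C2 bond order of 1.36 and a C8-C7 bond order of 1.42. The carbonyl group shows a C1-O4 bond order of 1.42. And the two forming bonds? C3-C1 has covered 51% of the way to its product bond order, and C7-O4 has covered 21% of the way to its product bond order. On average the two forming bonds stand at 36% of their change in bond order. On the place of this structure along the path: the blind forecast that the transition state would be early holds: this is an early transition state.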